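`C[S@@:9](=[O:7])[CH2:6]/[CH:8]=[CH:1]/C1OCCO1`

In the structures as drawn, the sulfur S9 carries a methyl group and the oxygen O7, and its remaining neighbour is the methylene carbon C6. Next to C6 stands C8, joined by a double bond to C1, and C1 carries the dioxolane ring. The step as drawn is `C[S@@:9](=[O:7])[CH2:6]/[CH:8]=[CH:1]/C1OCCO1>>C[S:9][O:7][C@H:1](C1OCCO1)[CH:8]=[CH2:6]`. As drawn, from left to right, this step is a [2,3]-sigmatropic rearrangement of an allylic sulfoxide or selenoxide (the Mislow-Evans type). The drawn structures show what must change: C1-O7 forms and C6-S9 breaks. C1-C8 drops to a single bond, C8-C6 rises to a double bond, and S9-O7 drops to a single bond. The reacting atoms form a ring of five atoms at the transition state.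

The forecaster reasoned that bond breaking and bond forming would run in step. It thought the soft sulfur would tolerate long partial bonds. The forecaster expected the substituents to matter only mildly. It reasoned that the dioxolane ring would slightly disfavour positive character at its carbon. For the end of the path, the sulfoxide should be the more stable partner, with a strong and polar sulfur-oxygen bond. The forecaster thought the sulfenate ester would have a weaker sulfur-oxygen single bond. It also reasoned that the terminal double bond of the product would be less favourable than the internal one of the reactant. The forecaster concluded that the product should lie above the reactant.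

For the numbers of this discussion, unless the sentence names something else, read every energy as electronic energy at ωB97M-V/def2-TZVP on geometries from B3LYP-D3(BJ)/def2-SVP in the gas phase and every barrier as measured from the reactant at its lowest located minimum. The calculation finds a 26.2 kcal/mol barrier in electronic energy above the reactant at its lowest located minimum at ωB97M-V/def2-TZVP//B3LYP-D3(BJ)/def2-SVP in the gas phase. The blind forecast of 22.0 kcal/mol for the barrier in electronic energy above the reactant at its lowest located minimum at ωB97M-V/def2-TZVP//B3LYP-D3(BJ)/def2-SVP in the gas phase turned out 4.2 kcal/mol too low.

Zero-point energy is the next term, and it brings a 25.0 kcal/mol barrier in electronic energy with zero-point energy above the reactant at its lowest located minimum at ωB97M-V/def2-TZVP//B3LYP-D3(BJ)/def2-SVP in the gas phase. Enthalpy comes to a 24.9 kcal/mol barrier in enthalpy above the reactant at its lowest located minimum at ωB97M-V/def2-TZVP//B3LYP-D3(BJ)/def2-SVP in the gas phase. The harmonic treatment of free energy gives a 25.5 kcal/mol barrier in free energy (harmonic, 1 atm) above the reactant at its lowest located minimum at ωB97M-V/def2-TZVP//B3LYP-D3(BJ)/def2-SVP in the gas phase. The treatment of low modes after Grimme gives each vibration an entropy between that of a harmonic oscillator and that of a free rotor, the softer the vibration the closer to the rotor, while zero-point energy and enthalpy stay harmonic. This treatment gives a 25.1 kcal/mol barrier in free energy (low modes after Grimme, 1 atm) above the reactant at its lowest located minimum at ωB97M-V/def2-TZVP//B3LYP-D3(BJ)/def2-SVP in the gas phase. The standard state is the last choice here, and the harmonic treatment then comes to a 25.5 kcal/mol barrier in free energy (harmonic, 1 M) above the reactant at its lowest located minimum at ωB97M-V/def2-TZVP//B3LYP-D3(BJ)/def2-SVP in the gas phase. With the low modes treated after Grimme, the same change brings a 25.1 kcal/mol barrier in free energy (low modes after Grimme, 1 M) above the reactant at its lowest located minimum at ωB97M-V/def2-TZVP//B3LYP-D3(BJ)/def2-SVP in the gas phase.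

The path ends at the product `C=C[C@H](OSC)C1OCCO1`. The step has a reaction energy of -0.1 kcal/mol in electronic energy between the minima at the two ends of the path at ωB97M-V/def2-TZVP//B3LYP-D3(BJ)/def2-SVP in the gas phase. The path shows a reaction energy of -10.5 kcal/mol in electronic energy between the minima at the two ends of the path at B3LYP-D3(BJ)/def2-SVP in the gas phase. The end points have a reaction energy of 0.2 kcal/mol in electronic energy between the reactant and the product, each at its lowest located minimum at ωB97M-V/def2-TZVP//B3LYP-D3(BJ)/def2-SVP in the gas phase. The blind forecast of 5.0 kcal/mol for the reaction energy in electronic energy between the reactant and the product, each at its lowest located minimum at ωB97M-V/def2-TZVP//B3LYP-D3(BJ)/def2-SVP in the gas phase turned out 4.8 kcal/mol too high. In solution an allylic sulfoxide is as a rule more stable than its sulfenate, so that rearrangement usually runs slightly uphill.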